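The ring of atoms in which the bonds change has five members at the saddle point of `C/[N:5]=[N+:4](\C)[N-:8]C.C[C:2]#[C:6]C(F)(F)F>>C[N:5]1[N:4](C)[N:8](C)[C:6](C(F)(F)F)=[C:2]1C`: N5, N4 and N8 of the azimine, with C6 and C2 of the alkyne. The step drawn here, read from left to right, is a 1,3-dipolar cycloaddition of an azimine to an alkyne.

The three nitrogens form a chain, and each carries a methyl group; N4, in the middle, bears the formal positive charge and N8 the formal negative charge. In the alkyne, C2 carries a methyl group and C6 the trifluoromethyl group. The drawn product joins N5 to C2 and N8 to C6, so two new bonds form, N5-C2 and N8-C6. N5-N4, a double bond as drawn, drops to a single bond. C2-C6, triple as drawn, is a double bond in the product.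

The structures name the bonds; they give no energy. How high does the saddle point stand above the separated molecules, how much energy does the whole step release, and how far do those two numbers depend on the level at which the energy is taken?

The saddle point and the minima on both sides were optimised at B3LYP-D3(BJ)/def2-SVP in the gas phase, and every other level named here is a single point on those geometries. For the numbers that come next, what follows is electronic energy at B3LYP-D3(BJ)/def2-SVP in the gas phase wherever nothing else is named, with each barrier counted from the separated molecules. At the level of the geometries themselves, the step has a barrier in electronic energy above the separated molecules at B3LYP-D3(BJ)/def2-SVP in the gas phase that comes to 17.1 kcal/mol. A change of basis set alone yields a barrier in electronic energy above the separated molecules at B3LYP-D3(BJ)/6-31G(d)//B3LYP-D3(BJ)/def2-SVP in the gas phase that comes to 16.6 kcal/mol. Another basis set on the same functional yields a barrier in electronic energy above the separated molecules at B3LYP-D3(BJ)/def2-TZVP//B3LYP-D3(BJ)/def2-SVP in the gas phase that comes to 21.2 kcal/mol. The other functional enters with three basis sets. Its opening entry is a barrier in electronic energy above the separated molecules at M06-2X/6-31G(d)//B3LYP-D3(BJ)/def2-SVP in the gas phase that comes to 18.7 kcal/mol. The second is a barrier in electronic energy above the separated molecules at M06-2X/6-311+G(d,p)//B3LYP-D3(BJ)/def2-SVP in the gas phase that comes to 19.6 kcal/mol. The third is a barrier in electronic energy above the separated molecules at M06-2X/def2-TZVP//B3LYP-D3(BJ)/def2-SVP in the gas phase that comes to 22.2 kcal/mol.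

Now the energy of the whole step, taken between its two sides. At the level of the geometries, the calculation finds a reaction energy in electronic energy between the separate, relaxed molecules of the two sides at B3LYP-D3(BJ)/def2-SVP in the gas phase that comes to -57.3 kcal/mol. In the same order of levels, the single points on that functional give a reaction energy in electronic energy between the separate, relaxed molecules of the two sides at B3LYP-D3(BJ)/6-31G(d)//B3LYP-D3(BJ)/def2-SVP in the gas phase that comes to -56.1 kcal/mol and then a reaction energy in electronic energy between the separate, relaxed molecules of the two sides at B3LYP-D3(BJ)/def2-TZVP//B3LYP-D3(BJ)/def2-SVP in the gas phase that comes to -47.5 kcal/mol. Those of the other functional give a reaction energy in electronic energy between the separate, relaxed molecules of the two sides at M06-2X/6-31G(d)//B3LYP-D3(BJ)/def2-SVP in the gas phase that comes to -61.1 kcal/mol, a reaction energy in electronic energy between the separate, relaxed molecules of the two sides at M06-2X/6-311+G(d,p)//B3LYP-D3(BJ)/def2-SVP in the gas phase that comes to -57.2 kcal/mol and a reaction energy in electronic energy between the separate, relaxed molecules of the two sides at M06-2X/def2-TZVP//B3LYP-D3(BJ)/def2-SVP in the gas phase that comes to -53.9 kcal/mol.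

There remains the barrier at each single point, set against the level of the geometries, in the same order. The opening shift concerns the same functional: going from B3LYP-D3(BJ)/def2-SVP to B3LYP-D3(BJ)/6-31G(d)//B3LYP-D3(BJ)/def2-SVP, in electronic energy in the gas phase, moves the barrier, counted from the separated molecules, by 0.6 kcal/mol, which counts as about the same. Then, for the other basis set of that series, going from B3LYP-D3(BJ)/def2-SVP to B3LYP-D3(BJ)/def2-TZVP//B3LYP-D3(BJ)/def2-SVP, in electronic energy in the gas phase, raises the barrier, counted from the separated molecules, by 4.1 kcal/mol. The other functional has three shifts in the same sequence. With its opening basis set, going from B3LYP-D3(BJ)/def2-SVP to M06-2X/6-31G(d)//B3LYP-D3(BJ)/def2-SVP, in electronic energy in the gas phase, raises the barrier, counted from the separated molecules, by 1.5 kcal/mol. With its second, going from B3LYP-D3(BJ)/def2-SVP to M06-2X/6-311+G(d,p)//B3LYP-D3(BJ)/def2-SVP, in electronic energy in the gas phase, raises the barrier, counted from the separated molecules, by 2.4 kcal/mol. With its third, going from B3LYP-D3(BJ)/def2-SVP to M06-2X/def2-TZVP//B3LYP-D3(BJ)/def2-SVP, in electronic energy in the gas phase, raises the barrier, counted from the separated molecules, by 5.0 kcal/mol.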